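Start with what sits on the reacting atoms in `C[C:5](=[CH2:2])[C:4](F)=[CH2:1].C[CH:9]=[O:3]>>C[C:5]1=[C:4](F)[CH2:1][O:3][C@H:9](C)[CH2:2]1`. The step drawn here, read from left to right, is a hetero-Diels-Alder reaction of a diene with a heterodienophile. The diene, `[CH2:2]=[C:5](C)[C:4](=[CH2:1])F`, is a chain of four carbons, running C1, C4, C5, C2. The two inner carbons each carry one substituent and no hydrogen: C4 bears a fluorine atom and C5 bears a methyl group. The two outer carbons, C1 and C2, are plain methylene ends, with two hydrogens each and nothing else. C1 is the end attached to the fluorine-bearing carbon, and C2 is the end attached to the methyl-bearing carbon. The fluorine and that methyl group stand next to the diene's reacting ends, then, and neither stands on one. The partner, `C[CH:9]=[O:3]`, is acetaldehyde. Its carbonyl carbon C9 bears a methyl group and a hydrogen, and its carbonyl oxygen O3 bears nothing further. Here a substituent does stand directly on a reacting atom.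

Two bonds form in this step. C2-C9 forms between the methyl-side end of the diene and the carbonyl carbon, and C1-O3 forms between the fluorine-side end and the carbonyl oxygen. Within the diene, C2-C5 drops to a single bond, C4-C1 drops to a single bond, and C5-C4 rises to a double bond. In the aldehyde, C9-O3 drops to a single bond. The product, `C[C:5]1=[C:4](F)[CH2:1][O:3][C@H:9](C)[CH2:2]1`, holds a new ring of six atoms, five carbons and one oxygen, with its double bond carrying the fluorine and the methyl group. C9 is now a stereocentre, drawn with one configuration, bearing its methyl group, a hydrogen, O3 and C2.

Geometries from B3LYP-D3(BJ)/def2-SVP; on them electronic energies in the gas phase, barriers from the separated molecules. This step's numbers are for its exo transition state. Between B3LYP-D3(BJ)/def2-SVP and ωB97M-V/def2-TZVP this step's barrier moves by +5.7 kcal/mol: from 24.2 kcal/mol to 29.9 kcal/mol. In its class, 638 steps computed alike, the same change comes to +5.2 kcal/mol in the median and to between +1.3 kcal/mol and +9.4 kcal/mol in eight of ten: this step lies inside that span. A next step of this class computed alike: its barrier at B3LYP-D3(BJ)/def2-SVP plus the class's median, give or take 4.2 kcal/mol, is what to expect at ωB97M-V/def2-TZVP: it held in eight of ten or more of these steps. Held against this step: the sum, 29.4 kcal/mol, lies 0.5 kcal/mol from the barrier at ωB97M-V/def2-TZVP, 29.9 kcal/mol: inside the allowance.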